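`C[C@@H](O)[C@@H]1[NH:7][CH2:4]1`

Next to the reacting atoms C4 and N7 stands a ring carbon bearing a side chain, attached through a carbon that carries a hydroxyl group and a methyl group: `C[C@@H](O)[C@@H]1[NH:7][CH2:4]1>>C[C@@H](O)[C@@H]1[NH2+:7][CH-:4]1`. A hydrogen-nitrogen bond forms and a carbon-hydrogen bond breaks: this pattern the step shares with the other members of its class, steps that start from one molecule, all from two public data sets, all recomputed at one level. The class takes in which changing bonds share an atom and leaves out all else in a structure; in size the members go up to 9 non-hydrogen atoms. The reactant, `C[C@@H](O)[C@H]1[CH2:4][NH:7]1`, is a neutral aziridine, a three-membered ring of one nitrogen and two carbons. The ring nitrogen, N7, bears one hydrogen and has no carbon substituent outside the ring. C4 is the methylene carbon of the ring, bonded directly to N7, and H4 is one of its two hydrogens. Both the ring carbon with the side chain and the side-chain carbon with the hydroxyl group are stereocentres as drawn. H4 passes between two atoms that are already bonded to each other: C4-H4 breaks and N7-H4 forms, and the two changing bonds share H4. The product, `C[C@@H](O)[C@H]1[CH-:4][NH2+:7]1`, bears two hydrogens on N7 with a formal positive charge and one hydrogen on C4 with a formal negative charge. These two formal charges stand on adjacent ring atoms, and the molecule as a whole is neutral. The two barriers are taken from the minimum at the reactant end of the path; one level serves throughout, B3LYP-D3(BJ)/def2-SVP in the gas phase, for geometries and harmonic frequencies too; in this class one molecule passes through the saddle point. Vibrations keep half a quantum each even at absolute zero: the zero-point energy; its change on the way to the saddle point goes into the barrier. The electronic barrier of this step, 71.9 kcal/mol, becomes 68.0 kcal/mol with zero-point energy: the correction amounts to -3.9 kcal/mol. -3.7 kcal/mol is the median correction over 197 of the class's steps, and -4.3 kcal/mol to -3.2 kcal/mol holds four in five of them; the step told here lies inside that range. With only the electronic barrier of a further step in hand: take off 3.7 kcal/mol, keep 0.6 kcal/mol as margin; at least four of five counted steps lay inside. 71.9 kcal/mol less 3.7 kcal/mol leaves 68.2 kcal/mol; computed: 68.0 kcal/mol; the gap, 0.2 kcal/mol, lies inside the margin.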